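On seeing `c1([nH]c2cc(ccc2n1)C#C)N(CCCC)[C:3](=[O:7])[O:5][C:1]([CH3:2])(C)C>>C(c1ccc2c([nH]c(n2)N(CCCC)[C:3](=[O:5])[OH:7])c1)#C.C[C:1](=[CH2:2])C`, the forecaster thought of the carbonyl oxygen as an internal base. In kind, the step is a loss of isobutene from a tert-butyl carbamate. As drawn, C3 carries the nitrogen that bears the butyl group, a double bond to O7 and a single bond to O5. O5 is joined to the tertiary carbon C1, which bears C2 and two further methyl groups. O7-H2 forms, while O5-C1 and C2-H2 break. In the product C3-O7 falls to a single bond and C3-O5 becomes a double bond, and C1-C2 becomes a double bond in the alkene.

The forecaster reasoned that O7 would pull H2 off C2 while O5-C1 broke. It thought that the tertiary centre C1 could carry a large positive charge. The forecaster pictured a polar transition state with tert-butyl cation character and a carbamate-like anion. The nitrogen on C3 should make O7 more basic by donation into the carbonyl. The forecaster judged that donation to be reduced by the electron-poor amidine carbon of the benzimidazole. That reduction should make the carbamate a slightly better leaving group. The ethynyl group was thought to be too remote to matter much. The forecaster argued that the gas phase would offer nothing to stabilise the charge separation, which should tell on the electronic barrier. A loosening transition state should gain a little entropy, so the free energy barrier should lie under the electronic one. The forecaster reasoned that H2 would be caught near the centre of its transfer. The basic oxygen should pull it from a carbon that should become acidic next to the cationic centre. The forecaster expected C2-H2 to be stretched at the transition state and O7-H2 to be slightly longer.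

Coordinates and energies rest on OrbMol v2 (a neural network potential). The potential was built to copy ωB97M-V in def2-TZVPD. A small network taught on like steps at the potential's target DFT level adjusted the electronic energies and left the geometries unchanged. Gas-phase free energy (298 K and 1 atm, low modes after Grimme) is meant, counted from the reactant-side minimum. In the calculation this step carries a 33.0 kcal/mol barrier. The blind guess of 35.0 kcal/mol for the barrier lies 2.0 kcal/mol over the calculated value. Next comes a reaction energy of 5.3 kcal/mol from one end of the path to the other, the products lying together as one complex. A single initial conformer underlies the barrier.

Now the bonds. GFN2-xTB gave the Wiberg bond orders. Around C3 and C1, the transition state has a C3-O7 bond order of 1.38 in the transition structure, a C3-O5 bond order of 1.41 and a C1-C2 bond order of 1.35. The bond to the tertiary carbon appears in the reactant with O5-C1 of length 1.47 Å at the reactant end. The optimised transition state has an O5-C1 length of 2.23 Å in the transition state and an O5-C1 bond order of 0.19.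

The carbon side of the hydrogen transfer comes next, and the reactant has C2-H2 measuring 1.09 Å at the path's start. The saddle point shows a C2-H2 bond order of 0.57 in the transition structure and a C2-H2 distance of 1.23 Å at the transition state. The guess of 1.29 Å for C2-H2 is 0.06 Å longer than the calculated value. On the oxygen side, the product has an O7-H2 distance of 0.98 Å at the path's end. The computed transition state has an O7-H2 bond order of 0.25 at the saddle and an O7-H2 distance of 1.44 Å in the transition state. The guess of 1.34 Å for O7-H2 is 0.10 Å shorter than the calculated value. Not drawn is a hydrogen bond at all three points, from a hydrogen on nitrogen to O5. The correction enters the electronic energy only, and the thermal terms are the potential's own.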